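What do the two sides of this step look like, atom by atom, and which bonds are new?

Take the groups on the reacting atoms as they are drawn: `O=c1o[cH:3][cH:1][cH:5][c:8]1F.FC(F)(F)c1ccc([C:7]#[CH:2])cc1>>O=C1O[C@@H:3]2[CH:1]=[CH:5][C@@:8]1(F)[C:7](c1ccc(C(F)(F)F)cc1)=[CH:2]2`. The step drawn here, read from left to right, is a Diels-Alder reaction of a 2-pyrone with an alkyne.

The pyrone on the left is a ring of six atoms: a ring oxygen, a carbonyl carbon and four further ring carbons. Its C8 carries fluorine and is bonded to the carbonyl carbon; its C3 carries a hydrogen and is bonded to the ring oxygen. C1 and C5, each with one hydrogen, lie between those two ends. The partner is a terminal alkyne: C2 carries a hydrogen, and C7 carries a phenyl ring with a trifluoromethyl group para to the triple bond.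

On the right stands one molecule. It has two new bonds: C8-C7 forms between the fluorine-bearing carbon and the aryl-bearing alkyne carbon, and C3-C2 forms between the oxygen-bearing carbon and the hydrogen-bearing end of the alkyne. No bond between two atoms is gone; the other changes are changes of order. C8-C5 and C1-C3 each drop to a single bond, C5-C1 rises to a double bond, and the triple bond C7-C2 is a double bond in the product. The product is bicyclic: the ring oxygen and the carbonyl carbon make up one bridge between C3 and C8, C1 and C5 another, and C2 and C7 a third. C3 and C8 are stereocentres in the product.

Both reaction energies are differences between the separate, relaxed molecules of the two sides, product side less reactant side; in this class two molecules become one; everything here is at B3LYP-D3(BJ)/def2-SVP in the gas phase, the geometries and harmonic frequencies too; each species counts as an ideal gas at 1 atm, 298.15 K. This step has an electronic reaction energy of -37.4 kcal/mol; in free energy it stands at -20.1 kcal/mol: a correction of +17.3 kcal/mol. +14.6 kcal/mol is the entropy term by itself: two freely moving molecules have become one, which trades translation and rotation for vibration; the remaining +2.7 kcal/mol of the correction comes from zero-point energy and thermal enthalpy. Class aside, over 22,021 computed steps in which two molecules become one, none larger than 28 non-hydrogen atoms, the median of the corrections is +18.1 kcal/mol and four in five fall between +16.1 kcal/mol and +19.7 kcal/mol; for a step whose class is not counted, that gives: electronic reaction energy plus 18.1 kcal/mol, margin 2.0 kcal/mol. The margin is too narrow for some kinds of joining, though, whose correction is only about 15 kcal/mol. Within the class, over 389 counted steps, the correction has its median at +18.1 kcal/mol; +16.6 kcal/mol to +18.9 kcal/mol holds four of five; the step told here stands inside that range. The class's rule gives a further step's reaction energy in free energy as its electronic reaction energy plus 18.1 kcal/mol, give or take 1.5 kcal/mol, that range's farthest reach from its median; such a margin covers the correction alone and says nothing of how accurate either reaction energy is. On this step, by the count of molecules alone, -37.4 kcal/mol plus 18.1 kcal/mol gives -19.3 kcal/mol, 0.8 kcal/mol from the computed -20.1 kcal/mol: inside the count's margin of 2.0 kcal/mol. By the class's rule the estimate is -37.4 kcal/mol plus 18.1 kcal/mol, or -19.3 kcal/mol: a gap of 0.8 kcal/mol to the computed -20.1 kcal/mol, inside that rule's margin of 1.5 kcal/mol; on this step neither rule is the closer.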